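The ring of `COCC[C:9]1(CCOC)[N:8]=[N:3][CH2:1][S:4]1` has five atoms. C9 carries two methoxyethyl chains and is bonded to N8 and S4, whereas C1 is a plain methylene between N3 and S4. Sulfur thus links the two carbons on one side of the ring, and the two nitrogens, joined by a double bond, link them on the other. The reaction as drawn is `COCC[C:9]1(CCOC)[N:8]=[N:3][CH2:1][S:4]1>>COCC[C-:9](CCOC)[S+:4]=[CH2:1].[N:8]#[N:3]`. The step drawn here, read from left to right, is a loss of dinitrogen from a 2,5-dihydro-1,3,4-thiadiazole to a reactive thiocarbonyl ylide, which goes on to a thiirane in the Barton-Kellogg olefination. Two bonds break, C1-N3 and N8-C9, and the two nitrogens leave as a molecule of their own. C1-S4 rises to a double bond and N3-N8 to a triple bond, and the drawing puts a formal positive charge on S4 and a formal negative charge on C9.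

How high is the saddle point between these structures? And when one speaks of the barrier of this step, which number is meant? Unless something else is named, an energy here is an electronic energy at ωB97M-V/def2-TZVP on geometries from B3LYP-D3(BJ)/def2-SVP in the gas phase and a barrier is counted from the reactant at its lowest located minimum. On this footing the step has a barrier of 31.6 kcal/mol in electronic energy above the reactant at its lowest located minimum at ωB97M-V/def2-TZVP//B3LYP-D3(BJ)/def2-SVP in the gas phase. With zero-point energy included, the step shows a barrier of 29.0 kcal/mol in electronic energy with zero-point energy above the reactant at its lowest located minimum at ωB97M-V/def2-TZVP//B3LYP-D3(BJ)/def2-SVP in the gas phase. Passing to enthalpy, the calculation places a barrier of 29.4 kcal/mol in enthalpy above the reactant at its lowest located minimum at ωB97M-V/def2-TZVP//B3LYP-D3(BJ)/def2-SVP in the gas phase. The next kind of energy gives a barrier of 28.7 kcal/mol in free energy (harmonic, 1 atm) above the reactant at its lowest located minimum at ωB97M-V/def2-TZVP//B3LYP-D3(BJ)/def2-SVP in the gas phase, and the other standard state gives a barrier of 28.7 kcal/mol in free energy (harmonic, 1 M) above the reactant at its lowest located minimum at ωB97M-V/def2-TZVP//B3LYP-D3(BJ)/def2-SVP in the gas phase.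

The treatment of low modes after Grimme places the entropy of each vibration between that of a harmonic oscillator and that of a free rotor, closer to the rotor the softer the vibration, while zero-point energy and enthalpy stay harmonic. With this treatment the step has a barrier of 28.6 kcal/mol in free energy (low modes after Grimme, 1 atm) above the reactant at its lowest located minimum at ωB97M-V/def2-TZVP//B3LYP-D3(BJ)/def2-SVP in the gas phase. At the other standard state it has a barrier of 28.6 kcal/mol in free energy (low modes after Grimme, 1 M) above the reactant at its lowest located minimum at ωB97M-V/def2-TZVP//B3LYP-D3(BJ)/def2-SVP in the gas phase.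

What do other levels give on the same geometries? Keeping the structures of the saddle point and of the minima on both sides as B3LYP-D3(BJ)/def2-SVP gave them, the barrier in electronic energy above the reactant at its lowest located minimum in the gas phase is 28.9 kcal/mol at B3LYP-D3(BJ)/def2-SVP, 30.4 kcal/mol at M06-2X/def2-TZVP, 30.2 kcal/mol at PBE0-D3(BJ)/def2-TZVP and 31.6 kcal/mol at ωB97M-V/def2-TZVP. Against the geometry's own level, from B3LYP-D3(BJ)/def2-SVP to M06-2X/def2-TZVP//B3LYP-D3(BJ)/def2-SVP the barrier, counted from the reactant at its lowest located minimum, rises by 1.5 kcal/mol; both barriers are in electronic energy in the gas phase. Likewise, from B3LYP-D3(BJ)/def2-SVP to PBE0-D3(BJ)/def2-TZVP//B3LYP-D3(BJ)/def2-SVP the barrier, counted from the reactant at its lowest located minimum, rises by 1.3 kcal/mol; both barriers are in electronic energy in the gas phase.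

Where does the step lead? The path ends with a reaction energy of 4.5 kcal/mol in electronic energy between the minima at the two ends of the path at ωB97M-V/def2-TZVP//B3LYP-D3(BJ)/def2-SVP in the gas phase. The geometry's own level gives a reaction energy of 8.2 kcal/mol in electronic energy between the minima at the two ends of the path at B3LYP-D3(BJ)/def2-SVP in the gas phase.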